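`C[C:7]1=[CH:8]C[CH:6]=[CH:5]1.O=C/[CH:2]=[CH:9]/Cl`

The bonds change in a ring of six atoms at the saddle point: C8, C7, C5 and C6 from the diene `CC1=CCC=C1`, C2 and C9 from its partner `O=C/C=C/Cl`. With labels the step reads `C[C:7]1=[CH:8]C[CH:6]=[CH:5]1.O=C/[CH:2]=[CH:9]/Cl>>C[C:7]1=[CH:5][C@H:6]2C[C@@H:8]1[C@@H:2](C=O)[C@@H:9]2Cl`.

What do the drawn structures demand? C8-C2 forms and C6-C9 forms, so a bicyclic product closes, `C[C:7]1=[CH:5][C@H:6]2C[C@@H:8]1[C@@H:2](C=O)[C@@H:9]2Cl`. C8-C7 drops to a single bond, C5-C6 drops to a single bond, and C2-C9 drops to a single bond. C7-C5 rises to a double bond. The methyl group stands on C7, the aldehyde group on C2, the chlorine on C9. The transition state is endo, with the diene s-cis.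

How high is the barrier, and how does the number depend on the level that is asked? A convention comes before any energy: the level is B3LYP-D3(BJ)/def2-SVP in the gas phase and the energies are given in electronic energy, unless something else is named; a barrier is counted from the separated molecules. The saddle point and the minima on both sides were optimised at that level, and every other level is a single point on those geometries.

What does the geometry's own level say? For the climb it yields a 5.3 kcal/mol barrier in electronic energy above the separated molecules at B3LYP-D3(BJ)/def2-SVP in the gas phase. The product side is reached with a reaction energy in electronic energy between the separate, relaxed molecules of the two sides at B3LYP-D3(BJ)/def2-SVP in the gas phase that comes to -29.2 kcal/mol.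

What comes of keeping the basis set and changing the rest? As the shift has it, going from B3LYP-D3(BJ)/def2-SVP to PBE0-D3(BJ)/def2-SVP//B3LYP-D3(BJ)/def2-SVP, in electronic energy in the gas phase, lowers the barrier, counted from the separated molecules, by 2.2 kcal/mol. The reaction as a whole then has a reaction energy in electronic energy between the separate, relaxed molecules of the two sides at PBE0-D3(BJ)/def2-SVP//B3LYP-D3(BJ)/def2-SVP in the gas phase that comes to -38.9 kcal/mol.

Next come two levels that share one name and differ in basis set. For one of them, going from B3LYP-D3(BJ)/def2-SVP to M06-2X/6-31G(d)//B3LYP-D3(BJ)/def2-SVP, in electronic energy in the gas phase, raises the barrier, counted from the separated molecules, by 2.3 kcal/mol. For the other, going from B3LYP-D3(BJ)/def2-SVP to M06-2X/6-311+G(d,p)//B3LYP-D3(BJ)/def2-SVP, in electronic energy in the gas phase, raises the barrier, counted from the separated molecules, by 3.6 kcal/mol.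

Two triple-zeta levels remain. In one case, going from B3LYP-D3(BJ)/def2-SVP to ωB97M-V/def2-TZVP//B3LYP-D3(BJ)/def2-SVP, in electronic energy in the gas phase, raises the barrier, counted from the separated molecules, by 6.9 kcal/mol. In the other case, going from B3LYP-D3(BJ)/def2-SVP to ωB97X-D/def2-TZVP//B3LYP-D3(BJ)/def2-SVP, in electronic energy in the gas phase, raises the barrier, counted from the separated molecules, by 9.1 kcal/mol.

Where do all six barriers stand side by side? To collect them, on the geometries optimised at B3LYP-D3(BJ)/def2-SVP, the saddle point's and those of the minima on both sides, the barrier in electronic energy above the separated molecules in the gas phase comes to 5.3 kcal/mol at B3LYP-D3(BJ)/def2-SVP, 8.9 kcal/mol at M06-2X/6-311+G(d,p), 7.6 kcal/mol at M06-2X/6-31G(d), 3.1 kcal/mol at PBE0-D3(BJ)/def2-SVP, 12.2 kcal/mol at ωB97M-V/def2-TZVP and 14.4 kcal/mol at ωB97X-D/def2-TZVP.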